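`C[C:1](=[S:6])[O:4][c:8]1ccc(Cl)cc1`

How can one saddle point have several barriers, and which number belongs to this step?

Let us take it slowly and begin with the molecule. C1 carries a methyl group, a double bond to S6 and a single bond to O4. O4 is also bonded to C8, a carbon of the aromatic ring, and the ring carries a chlorine para to C8. So the ring stands on the oxygen, and the sulfur is two bonds away from that oxygen, with C1 between them.

Here is the reaction as drawn: `C[C:1](=[S:6])[O:4][c:8]1ccc(Cl)cc1>>C[C:1]([S:6][c:8]1ccc(Cl)cc1)=[O:4]`. Read the two sides against each other. C8-S6 forms and C8-O4 breaks. C1-S6 drops to a single bond, and O4-C1 rises to a double bond. The methyl group and the chlorine keep their places. The step drawn here, read from left to right, is a 1,3 shift of an aryl group from oxygen to sulfur in O-aryl thiono compounds.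

That gives us our questions. How high is the saddle point between these two structures? Does its height stay the same when we change the kind of energy we quote? Where does the step end?

We need a convention before any number, and here it is: what follows is electronic energy at ωB97M-V/def2-TZVP on geometries from B3LYP-D3(BJ)/def2-SVP in the gas phase, with each barrier counted from the reactant at its lowest located minimum, wherever nothing else is named. On that footing, the calculation finds a 44.0 kcal/mol barrier at ωB97M-V/def2-TZVP//B3LYP-D3(BJ)/def2-SVP in the gas phase, in electronic energy, above the reactant at its lowest located minimum.

Now we go from one kind of energy to the next. What happens once zero-point energy enters? The computed value is a 42.4 kcal/mol barrier at ωB97M-V/def2-TZVP//B3LYP-D3(BJ)/def2-SVP in the gas phase, in electronic energy with zero-point energy, above the reactant at its lowest located minimum. And for enthalpy? Here the saddle point stands at a 42.2 kcal/mol barrier at ωB97M-V/def2-TZVP//B3LYP-D3(BJ)/def2-SVP in the gas phase, in enthalpy, above the reactant at its lowest located minimum.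

Free energy is the next kind, and the harmonic treatment brings a 43.6 kcal/mol barrier at ωB97M-V/def2-TZVP//B3LYP-D3(BJ)/def2-SVP in the gas phase, in free energy (harmonic, 1 atm), above the reactant at its lowest located minimum. The same comparison can be made on the geometry level itself: going from electronic energy to free energy (harmonic, 1 atm) at B3LYP-D3(BJ)/def2-SVP in the gas phase moves the barrier, counted from the reactant at its lowest located minimum, by 0.4 kcal/mol: the two values count as about the same.

Does the treatment of the low modes matter? With low modes after Grimme, the calculation arrives at a 42.8 kcal/mol barrier at ωB97M-V/def2-TZVP//B3LYP-D3(BJ)/def2-SVP in the gas phase, in free energy (low modes after Grimme, 1 atm), above the reactant at its lowest located minimum.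

One choice remains. The standard state of a free energy for dissolved species is the fixed concentration to which every species is referred. With the harmonic treatment, that reference brings a 43.6 kcal/mol barrier at ωB97M-V/def2-TZVP//B3LYP-D3(BJ)/def2-SVP in the gas phase, in free energy (harmonic, 1 M), above the reactant at its lowest located minimum. With low modes after Grimme, the same reference brings a 42.8 kcal/mol barrier at ωB97M-V/def2-TZVP//B3LYP-D3(BJ)/def2-SVP in the gas phase, in free energy (low modes after Grimme, 1 M), above the reactant at its lowest located minimum.

Last, where does the step lead? The step has a reaction energy of -11.3 kcal/mol at B3LYP-D3(BJ)/def2-SVP in the gas phase, in electronic energy, between the minima at the two ends of the path. It also has a reaction energy of -12.2 kcal/mol at ωB97M-V/def2-TZVP//B3LYP-D3(BJ)/def2-SVP in the gas phase, in electronic energy, between the minima at the two ends of the path.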